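What does this step join to what, and which groups stand on the atoms that take part?

Start with the groups at the reacting atoms in the drawing: `CC(=O)[N-:6][N+:7](C)=[CH2:8].C/[CH:4]=[CH:2]/C=O>>CC(=O)[N:6]1[N:7](C)[CH2:8][C@H:4](C)[C@H:2]1C=O`. The step drawn here, read from left to right, is a 1,3-dipolar cycloaddition of an azomethine imine to an alkene.

The azomethine imine is the left-hand molecule. Its N6 carries the formal negative charge and an acetyl group; its neighbour N7 carries the formal positive charge and a methyl group, and is double-bonded to C8, a methylene end. The alkene is a four-carbon aldehyde: C4 bears a methyl group, C2 bears the formyl group, and these two groups stand trans across the double bond between C4 and C2. Each of the two alkene carbons also bears one hydrogen.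

On the product side stands one molecule, a neutral five-membered ring of two nitrogens and three carbons. C8-C4 forms, joining the methylene end to the methyl-bearing carbon, and N6-C2 forms, joining the acetyl-bearing nitrogen to the formyl-bearing carbon. C8-N7 drops to a single bond, and C4-C2 drops to a single bond. The formal charges on N6 and N7 are gone. In the product, C2 and C4 are stereocentres, each drawn with a fixed configuration.

Electronic energies in the gas phase are used throughout; the geometries come from B3LYP-D3(BJ)/def2-SVP and stay the same at both levels; by reaction energy is meant the difference between the separate, relaxed molecules of the two sides. From B3LYP/def2-SVP to B3LYP-D3(BJ)/def2-SVP this step's reaction energy goes from -34.5 kcal/mol to -43.8 kcal/mol: a shift of -9.3 kcal/mol. Among the 238 steps counted for this class, the median shift is -8.8 kcal/mol, with eight of ten between -10.7 kcal/mol and -7.3 kcal/mol; this step, one of those counted, lies inside that span. As to a further step of the class, take 8.8 kcal/mol off its reaction energy at B3LYP/def2-SVP to estimate the one at B3LYP-D3(BJ)/def2-SVP, allowing 1.9 kcal/mol (how far the span above reaches from its median); what the margin covers is the shift's spread among the counted steps, not the error of either level. For this step the rule yields -34.5 kcal/mol less 8.8 kcal/mol, that is -43.3 kcal/mol; at B3LYP-D3(BJ)/def2-SVP the calculation gives -43.8 kcal/mol; 0.5 kcal/mol apart, inside the margin.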